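`[H]/N=[C:9]([CH:1]=O)/[C:7](N)=[CH:6]/C`

Student: What has to happen in this rearrangement, and how high does its barrier stand at each level of theory?

Begin with the bonds. C1-C6 forms and C9-C1 breaks, and those two events are the heart of the step. In the starting molecule `[H]/N=[C:9]([CH:1]=O)/[C:7](N)=[CH:6]/C` the formyl carbon C1 hangs on the imine carbon C9. C9 is joined to C7, the carbon that bears the amino group, and C7 is double-bonded to C6, which carries a methyl group. In `C[CH:6]([CH:1]=O)[C:7](N)=[C:9]=N` the formyl group stands on C6. Along the carbon chain C9-C7 rises to a double bond, and C7-C6 drops to a single bond. The formyl group thus walks from one end of a three-carbon unit to the other end. At the saddle point the reacting atoms C1, C9, C7 and C6 form a ring of four atoms.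

How high is the climb to that saddle point? What does each of the other levels say on the same structures? Before any energy, the convention: barriers are counted from the minimum at the reactant end of the path; unless something else is named they are given in electronic energy, in the gas phase, at B3LYP-D3(BJ)/def2-SVP.

The geometry's own level yields a 59.6 kcal/mol barrier in electronic energy above the minimum at the reactant end of the path at B3LYP-D3(BJ)/def2-SVP in the gas phase. Taking the remaining levels one at a time, the computed result is a 59.7 kcal/mol barrier in electronic energy above the minimum at the reactant end of the path at B3LYP/def2-SVP//B3LYP-D3(BJ)/def2-SVP in the gas phase. Then there is a 60.6 kcal/mol barrier in electronic energy above the minimum at the reactant end of the path at M06-2X/def2-TZVP//B3LYP-D3(BJ)/def2-SVP in the gas phase. The fourth treatment returns a 59.8 kcal/mol barrier in electronic energy above the minimum at the reactant end of the path at ωB97M-V/def2-TZVP//B3LYP-D3(BJ)/def2-SVP in the gas phase.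

What separates the two ends of the path? The calculation finds a reaction energy of 21.8 kcal/mol in electronic energy between the minima at the two ends of the path at B3LYP-D3(BJ)/def2-SVP in the gas phase. Beside it stands a reaction energy of 21.6 kcal/mol in electronic energy between the minima at the two ends of the path at B3LYP/def2-SVP//B3LYP-D3(BJ)/def2-SVP in the gas phase. Next comes a reaction energy of 18.7 kcal/mol in electronic energy between the minima at the two ends of the path at M06-2X/def2-TZVP//B3LYP-D3(BJ)/def2-SVP in the gas phase. The remaining value is a reaction energy of 18.8 kcal/mol in electronic energy between the minima at the two ends of the path at ωB97M-V/def2-TZVP//B3LYP-D3(BJ)/def2-SVP in the gas phase.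

Now the shifts of the barrier, in the same order of levels. Set against B3LYP-D3(BJ)/def2-SVP, B3LYP/def2-SVP//B3LYP-D3(BJ)/def2-SVP moves the barrier, counted from the minimum at the reactant end of the path, by 0.1 kcal/mol, which counts as about the same, both in electronic energy in the gas phase. Set against B3LYP-D3(BJ)/def2-SVP, M06-2X/def2-TZVP//B3LYP-D3(BJ)/def2-SVP raises the barrier, counted from the minimum at the reactant end of the path, by 1.1 kcal/mol, both in electronic energy in the gas phase. Set against B3LYP-D3(BJ)/def2-SVP, ωB97M-V/def2-TZVP//B3LYP-D3(BJ)/def2-SVP moves the barrier, counted from the minimum at the reactant end of the path, by 0.2 kcal/mol, which counts as about the same, both in electronic energy in the gas phase.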